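`CCOC(=O)/[CH:2]=[CH:1]/[CH2:7][N:5]=[N+:4]=[N-:8]`

I start with what sits on the chain. C2 carries the ester group and is double-bonded to C1. C1 is bonded to C7, a methylene carbon, and C7 holds the azide through N5. N8 stands at the far end of that azide, with N4 between. The step as drawn is `CCOC(=O)/[CH:2]=[CH:1]/[CH2:7][N:5]=[N+:4]=[N-:8]>>CCOC(=O)[C@H:2]([CH:1]=[CH2:7])[N:8]=[N+:4]=[N-:5]`.

As drawn, from left to right, this step is a [3,3]-sigmatropic shift of an allylic azide (Winstein rearrangement).

I read the changes straight off the drawing. N8-C2 forms. N5-C7 breaks. C7-C1 rises to a double bond. C1-C2 drops to a single bond. The azide now hangs on C2 through N8.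

Now my questions. How high is the saddle point? What happens to that number when I change the kind of energy? And where does the step end?

I need a convention before any energy: what follows is electronic energy at ωB97M-V/def2-TZVP on geometries from B3LYP-D3(BJ)/def2-SVP in the gas phase wherever nothing else is named, with each barrier counted from the reactant at its lowest located minimum. I begin with the bare quantity. The saddle point stands at a barrier of 29.7 kcal/mol in electronic energy above the reactant at its lowest located minimum at ωB97M-V/def2-TZVP//B3LYP-D3(BJ)/def2-SVP in the gas phase.

I take one kind of energy at a time. Going from electronic energy to electronic energy with zero-point energy at B3LYP-D3(BJ)/def2-SVP in the gas phase lowers the barrier, counted from the reactant at its lowest located minimum, by 1.1 kcal/mol. The step then has a barrier of 28.6 kcal/mol in electronic energy with zero-point energy above the reactant at its lowest located minimum at ωB97M-V/def2-TZVP//B3LYP-D3(BJ)/def2-SVP in the gas phase.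

I move to the next kind. Going from electronic energy to enthalpy at B3LYP-D3(BJ)/def2-SVP in the gas phase lowers the barrier, counted from the reactant at its lowest located minimum, by 1.5 kcal/mol. The calculation places the saddle point at a barrier of 28.2 kcal/mol in enthalpy above the reactant at its lowest located minimum at ωB97M-V/def2-TZVP//B3LYP-D3(BJ)/def2-SVP in the gas phase.

The free energy of activation is the difference in free energy between the saddle point and the reactant, the quantity that enters the rate constant of the step.

I take the harmonic treatment. The climb comes out as a barrier of 30.1 kcal/mol in free energy (harmonic, 1 atm) above the reactant at its lowest located minimum at ωB97M-V/def2-TZVP//B3LYP-D3(BJ)/def2-SVP in the gas phase. Going from electronic energy to free energy (harmonic, 1 atm) at B3LYP-D3(BJ)/def2-SVP in the gas phase moves the barrier, counted from the reactant at its lowest located minimum, by 0.4 kcal/mol, which counts as about the same.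

The treatment of low modes is the next thing to change. The saddle point now stands at a barrier of 29.5 kcal/mol in free energy (low modes after Grimme, 1 atm) above the reactant at its lowest located minimum at ωB97M-V/def2-TZVP//B3LYP-D3(BJ)/def2-SVP in the gas phase. Going from electronic energy to free energy (low modes after Grimme, 1 atm) at B3LYP-D3(BJ)/def2-SVP in the gas phase moves the barrier, counted from the reactant at its lowest located minimum, by 0.2 kcal/mol, which counts as about the same.

The standard state remains. The harmonic treatment gives a barrier of 30.1 kcal/mol in free energy (harmonic, 1 M) above the reactant at its lowest located minimum at ωB97M-V/def2-TZVP//B3LYP-D3(BJ)/def2-SVP in the gas phase. The treatment of low modes gives a barrier of 29.5 kcal/mol in free energy (low modes after Grimme, 1 M) above the reactant at its lowest located minimum at ωB97M-V/def2-TZVP//B3LYP-D3(BJ)/def2-SVP in the gas phase.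

Now the end of the path. The step has a reaction energy of 6.5 kcal/mol in electronic energy between the minima at the two ends of the path at B3LYP-D3(BJ)/def2-SVP in the gas phase. It also has a reaction energy of 5.1 kcal/mol in electronic energy between the minima at the two ends of the path at ωB97M-V/def2-TZVP//B3LYP-D3(BJ)/def2-SVP in the gas phase.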